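The ring of reacting atoms at the saddle point of `COC/[CH:6]=[CH:4]/[CH:3]=[CH2:1].FC(F)[CH:5]=[O:8]>>COC[C@@H:6]1[CH:4]=[CH:3][CH2:1][O:8][C@@H:5]1C(F)F` has six members: C1, C3, C4, C6, C5 and O8. As drawn, from left to right, this step is a hetero-Diels-Alder reaction of a diene with a heterodienophile. The diene `[CH2:1]=[CH:3]/[CH:4]=[CH:6]/COC` carries a methoxymethyl group on C6, and the aldehyde `[O:8]=[CH:5]C(F)F` carries a difluoromethyl group on C5. Two new bonds form, C6-C5 and C1-O8. C5-O8 drops to a single bond, C6-C4 and C3-C1 each drops to a single bond, and C4-C3 rises to a double bond. The product `COC[C@@H:6]1[CH:4]=[CH:3][CH2:1][O:8][C@@H:5]1C(F)F` holds its remaining double bond between C4 and C3. The transition state is endo, with the difluoromethyl group as the reference group.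

The saddle point and the minima on both sides were optimised at B3LYP-D3(BJ)/def2-SVP in the gas phase, and each other level named here is a single point on those geometries. How high is the barrier, and how far does the number differ from level to level? What energy separates the two ends of the step? Energies are given in electronic energy at B3LYP-D3(BJ)/def2-SVP in the gas phase and a barrier is counted from the separated molecules, unless something else is named.

The shifts come first, each counted from the geometry's own level. Within one functional and one basis set, at B3LYP-D3(BJ)/def2-SVP, in electronic energy, the D3(BJ) dispersion term lowers the barrier, counted from the separated molecules, by 8.6 kcal/mol. For a change of basis set alone, going from B3LYP-D3(BJ)/def2-SVP to B3LYP-D3(BJ)/6-31G(d)//B3LYP-D3(BJ)/def2-SVP, in electronic energy in the gas phase, moves the barrier, counted from the separated molecules, by 0.6 kcal/mol: the two values count as about the same. With a change of functional on the same basis set, going from B3LYP-D3(BJ)/def2-SVP to PBE0-D3(BJ)/def2-SVP//B3LYP-D3(BJ)/def2-SVP, in electronic energy in the gas phase, lowers the barrier, counted from the separated molecules, by 1.9 kcal/mol. With that functional and a change of basis set, going from B3LYP-D3(BJ)/def2-SVP to PBE0-D3(BJ)/def2-TZVP//B3LYP-D3(BJ)/def2-SVP, in electronic energy in the gas phase, raises the barrier, counted from the separated molecules, by 2.4 kcal/mol. For one further functional, on its own basis set, going from B3LYP-D3(BJ)/def2-SVP to M06-2X/6-311+G(d,p)//B3LYP-D3(BJ)/def2-SVP, in electronic energy in the gas phase, raises the barrier, counted from the separated molecules, by 4.1 kcal/mol.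

The barriers themselves run through the same levels in the same order. The geometry's own level has a barrier of 13.0 kcal/mol in electronic energy above the separated molecules at B3LYP-D3(BJ)/def2-SVP in the gas phase. Removal of the dispersion term yields a barrier of 21.6 kcal/mol in electronic energy above the separated molecules at B3LYP/def2-SVP//B3LYP-D3(BJ)/def2-SVP in the gas phase. The change of basis set brings a barrier of 12.4 kcal/mol in electronic energy above the separated molecules at B3LYP-D3(BJ)/6-31G(d)//B3LYP-D3(BJ)/def2-SVP in the gas phase. The second functional comes with a barrier of 11.1 kcal/mol in electronic energy above the separated molecules at PBE0-D3(BJ)/def2-SVP//B3LYP-D3(BJ)/def2-SVP in the gas phase. Its change of basis set brings a barrier of 15.4 kcal/mol in electronic energy above the separated molecules at PBE0-D3(BJ)/def2-TZVP//B3LYP-D3(BJ)/def2-SVP in the gas phase. The remaining level closes the series with a barrier of 17.1 kcal/mol in electronic energy above the separated molecules at M06-2X/6-311+G(d,p)//B3LYP-D3(BJ)/def2-SVP in the gas phase.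

What remains is the energy between the two ends of the step, again level by level. The geometry's own level has a -32.1 kcal/mol reaction energy in electronic energy between the separate, relaxed molecules of the two sides at B3LYP-D3(BJ)/def2-SVP in the gas phase. Removal of the dispersion term yields a -23.6 kcal/mol reaction energy in electronic energy between the separate, relaxed molecules of the two sides at B3LYP/def2-SVP//B3LYP-D3(BJ)/def2-SVP in the gas phase. The change of basis set brings a -31.7 kcal/mol reaction energy in electronic energy between the separate, relaxed molecules of the two sides at B3LYP-D3(BJ)/6-31G(d)//B3LYP-D3(BJ)/def2-SVP in the gas phase. The second functional comes with a -40.3 kcal/mol reaction energy in electronic energy between the separate, relaxed molecules of the two sides at PBE0-D3(BJ)/def2-SVP//B3LYP-D3(BJ)/def2-SVP in the gas phase. Its change of basis set brings a -32.1 kcal/mol reaction energy in electronic energy between the separate, relaxed molecules of the two sides at PBE0-D3(BJ)/def2-TZVP//B3LYP-D3(BJ)/def2-SVP in the gas phase. The remaining level closes the series with a -34.0 kcal/mol reaction energy in electronic energy between the separate, relaxed molecules of the two sides at M06-2X/6-311+G(d,p)//B3LYP-D3(BJ)/def2-SVP in the gas phase.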